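`CCC[C:5]1=[C:2](C#N)[C:1](=[O:7])[C:10](=[O:6])[O:4]1>>CCC[C:5]([C:2](C#N)=[C:1]=[O:7])=[O:4].[C-:10]#[O+:6]`

`N#C[C:2]1=[C:5](Oc2ccccc2)[O:4][C:10](=[O:6])[C:1]1=[O:7]>>N#C[C:2]([C:5](Oc1ccccc1)=[O:4])=[C:1]=[O:7].[C-:10]#[O+:6]`

Each of the two reactions drawn here, read from left to right, is a loss of carbon monoxide from a furan-2,3-dione to an alpha-oxoketene.

The propyl member and the phenoxy member share one ring system: each reactant holds a five-membered ring of four carbon atoms and one oxygen atom. The ring runs through O4, C5, C2, C1 and C10, and C10 is bonded back to O4. C5 and C2 are joined by the carbon-carbon double bond of the ring. C2 bears a cyano group, C1 is a ketone carbonyl carbon carrying O7, and C10 is a carbonyl carbon carrying O6. In both reactions two bonds break, O4-C10 and C10-C1, and none forms. C10 leaves the ring with O6 as carbon monoxide. O4-C5 rises to a double bond, C2-C5 drops to a single bond, C1-C2 rises to a double bond, and C10-O6 rises to a triple bond. The ring is thereby opened: O4 ends as a carbonyl oxygen on C5, and C1 with O7 ends as the ketene unit on C2, which keeps its cyano group. The one group that is changed sits on C5: a propyl group, attached through carbon, in the propyl member, and a phenoxy group, attached through its oxygen atom, in the phenoxy member. C5 is bonded to O4, so this group stands next to the breaking bond O4-C10, and neither bond that breaks touches C5 itself. The products are carbon monoxide and an open-chain alpha-oxoketene, in which C5 is a ketone carbonyl carbon carrying the propyl group in the propyl member and an ester carbonyl carbon carrying the phenoxy group in the phenoxy member.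

A gap is called only where it is larger than 1.0 kcal/mol; all barriers here are electronic energies in the gas phase; one set of geometries, from B3LYP-D3(BJ)/def2-SVP, serves both levels; a barrier means, for both members, the height above the reactant at its lowest located minimum.

At B3LYP-D3(BJ)/def2-SVP, the propyl member has a barrier of 28.5 kcal/mol and the phenoxy member one of 19.0 kcal/mol; the gap is 9.5 kcal/mol, and the lower barrier is the phenoxy member's.

At ωB97M-V/def2-TZVP the barrier is 27.0 kcal/mol for the propyl member and 17.9 kcal/mol for the phenoxy member; the gap is 9.1 kcal/mol, and the lower barrier is the phenoxy member's.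

Going from B3LYP-D3(BJ)/def2-SVP to ωB97M-V/def2-TZVP, the barrier of the propyl member moves by -1.5 kcal/mol, that of the phenoxy member by -1.1 kcal/mol; the gap, the phenoxy member's barrier less the propyl member's, goes from -9.5 kcal/mol to -9.1 kcal/mol: a move of 0.4 kcal/mol.

Taking the counted pairs of the class together, 365 pairs of 258 reactions, a single barrier moves by a median of 0.7 kcal/mol, the gap of a pair by a median of 0.5 kcal/mol, signs left aside; eight of ten gaps stay within 1.8 kcal/mol; the order that is called at B3LYP-D3(BJ)/def2-SVP, in 208 pairs, stands at ωB97M-V/def2-TZVP in 181, is turned round in 2 and is too close to call in 25; the count takes in this pair too.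

As for a further pair of this class, the gap at ωB97M-V/def2-TZVP is estimated as the gap at B3LYP-D3(BJ)/def2-SVP, plus or minus 1.8 kcal/mol in eight cases of ten; a single barrier moves further, though by less than twice as much: 0.7 kcal/mol in the median against 0.5 kcal/mol; what is counted is what the change of level does to a pair's gap, not the error of either level.

Here the gap moves by 0.4 kcal/mol, which is within the allowance of 1.8 kcal/mol; the order of the two holds, with the phenoxy member the lower at B3LYP-D3(BJ)/def2-SVP as at ωB97M-V/def2-TZVP.

How often such an estimate holds was counted on some computed cases of the class; for further cases it may hold less often.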